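Start with what hangs on the atoms that react, all of it there in the drawing: `O=C(C(F)(F)F)[C:5]#[N+:2][S-:6].C[C:8](c1c(F)c(F)c(F)c(F)c1F)=[O:4]>>C[C@@:8]1(c2c(F)c(F)c(F)c(F)c2F)[S:6][N:2]=[C:5](C(=O)C(F)(F)F)[O:4]1`.

As drawn, from left to right, this step is a 1,3-dipolar cycloaddition of a nitrile sulfide to a carbonyl group.

The first molecule is built around a chain of three atoms, C5, N2 and S6. C5 is drawn triple-bonded to N2, N2 carries a formal plus charge, and S6, at the end of the chain, carries a formal minus charge. On C5 sits a trifluoroacetyl group, whose ketone carbon is bonded directly to C5. The second molecule is a ketone. Its carbonyl carbon C8 carries a methyl group and a pentafluorophenyl ring, and its oxygen O4 is double-bonded to C8. Both ring positions next to the carbon attached to C8 carry fluorine.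

Two bonds form. C5-O4 joins the carbon end of the nitrile sulfide to the carbonyl oxygen, and S6-C8 joins the sulfur end to the carbonyl carbon. O4-C8 drops to a single bond. C5-N2 is drawn triple on the left and double on the right. The product is a ring of five atoms, running C8, S6, N2, C5, O4 and back to C8, with no formal charge on N2 or S6. C8 holds four different groups, methyl, pentafluorophenyl, O4 and S6, and is drawn as one of its two mirror forms.

One level serves throughout, B3LYP-D3(BJ)/def2-SVP, and the energies are electronic; as its zero a barrier has the separated molecules; the geometries are those optimised in the gas phase, and a solvent model enters by single-point energies on them.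

In the gas phase this step's barrier is 2.5 kcal/mol; in a conductor-like polarizable continuum model of acetonitrile it is 4.8 kcal/mol, and the shift is +2.3 kcal/mol.

In the class as counted, 52 steps, the barrier shifts by a median of +3.8 kcal/mol, in eight of ten steps by +2.1 kcal/mol to +5.3 kcal/mol; this step is one of the counted; it lies within that span.

Where a further step of this class comes in, the barrier in the gas phase plus 3.8 kcal/mol serves as the estimate of the one in the conductor-like model of acetonitrile, the margin being 1.7 kcal/mol (so far does the span reach from its median); the margin is on the shift alone, not on how true the continuum model is.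

Worked through for this step, 2.5 kcal/mol plus 3.8 kcal/mol equals 6.3 kcal/mol; in the conductor-like model of acetonitrile the calculation finds 4.8 kcal/mol; the gap, 1.5 kcal/mol, lies inside the margin; with nothing added the gap would be 2.3 kcal/mol.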